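Question: what numbers may be quoted as the barrier for the ring closure between `[CH2:6]=[N+:5]([O-:2])CC(=O)OC` and `[CH:4]#[C:7]COC`, and from where is each counted?

Read the structures as drawn. In the first molecule N5 bears a positive formal charge, the negatively charged O2, the unsubstituted methylene carbon C6 and a methylene group that leads to a methyl ester. In the second, C4 is the terminal carbon of the triple bond and C7 carries a methoxymethyl group. C6-C4 forms and O2-C7 forms, giving the five-membered ring of `COCC1=CCN(CC(=O)OC)O1`.

The forecaster reasoned that the methoxymethyl group would leave the triple bond essentially unactivated. It thought that the ester, one carbon away from the nitrogen, would help only slightly. The forecaster judged the unsubstituted C6 end to be quite reactive, and from these points it inferred an intermediate climb. For the reaction energy, the forecaster argued that two new single bonds replace pi bonds while the ring keeps an alkene, so that much energy should be released.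

The convention comes next: energies are given in electronic energy at ωB97M-V/def2-TZVP//B3LYP-D3(BJ)/def2-SVP in the gas phase, unless something else is named, and a barrier is counted from the separated molecules. For the saddle point, a ring of five reacting atoms, the calculation finds an 8.5 kcal/mol barrier in electronic energy above the separated molecules at ωB97M-V/def2-TZVP//B3LYP-D3(BJ)/def2-SVP in the gas phase. On the climb, the blind forecast of 14.0 kcal/mol for the barrier in electronic energy above the separated molecules at ωB97M-V/def2-TZVP//B3LYP-D3(BJ)/def2-SVP in the gas phase came out 5.5 kcal/mol too high. The two sides of the equation are separated by a reaction energy of -55.7 kcal/mol in electronic energy between the separate, relaxed molecules of the two sides at ωB97M-V/def2-TZVP//B3LYP-D3(BJ)/def2-SVP in the gas phase. The blind forecast of -42.0 kcal/mol for the reaction energy in electronic energy between the separate, relaxed molecules of the two sides at ωB97M-V/def2-TZVP//B3LYP-D3(BJ)/def2-SVP in the gas phase came out 13.7 kcal/mol too high.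

Now the kind of energy is changed. As for vibrations, going from electronic energy to electronic energy with zero-point energy at B3LYP-D3(BJ)/def2-SVP in the gas phase raises the barrier, counted from the separated molecules, by 1.4 kcal/mol. Next, going from electronic energy to enthalpy at B3LYP-D3(BJ)/def2-SVP in the gas phase moves the barrier, counted from the separated molecules, by 0.8 kcal/mol, which counts as about the same. The free energy then comes out as a 23.5 kcal/mol barrier in free energy (harmonic, 1 atm) above the separated molecules at ωB97M-V/def2-TZVP//B3LYP-D3(BJ)/def2-SVP in the gas phase. With the other treatment of the low modes the result is a 23.8 kcal/mol barrier in free energy (low modes after Grimme, 1 atm) above the separated molecules at ωB97M-V/def2-TZVP//B3LYP-D3(BJ)/def2-SVP in the gas phase. The standard state of a free energy for dissolved species is a fixed reference concentration of one mole per litre for every species, where a gas is referred to a fixed pressure. Referred to that concentration, the same saddle point has a 21.9 kcal/mol barrier in free energy (low modes after Grimme, 1 M) above the separated molecules at ωB97M-V/def2-TZVP//B3LYP-D3(BJ)/def2-SVP in the gas phase.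

Finally the starting point is changed, to the complex that the two molecules form on meeting, and the optimised structures then show a 14.8 kcal/mol barrier in electronic energy above the complex of the two partners at ωB97M-V/def2-TZVP//B3LYP-D3(BJ)/def2-SVP in the gas phase.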